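On seeing the two structures, the forecaster thought of an insertion into an unactivated bond between carbon and hydrogen. The forecaster reasoned that the carbon end of the charged chain would attack a carbon of the hydrocarbon. It reasoned that the displaced hydrogen would travel to the nitrogen at the other end of that chain. The barrier was expected to be pushed up by the strength of the bond to be cut, which the forecaster judged strong and nonpolar. The forecaster argued that the methyl neighbour would give only weak support to whatever charge developed at the attacked carbon. It thought that the chain would have to give up its delocalisation as well. Against this the forecaster reasoned that relief of the charge separation should pull the barrier down again. For the geometry, the new carbon-carbon contact was expected to be still long, since the forecaster pictured the attacking carbon as only starting to bond. The bond from carbon to hydrogen was expected to be clearly stretched, since the forecaster judged the migration of the hydrogen to be the most demanding motion. On the place of the saddle point, the forecaster argued that the energy released should shift it toward the reactants, and it argued that the height of the barrier should shift it back toward the middle.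

What has to be known before any of this can be tested? The names come before everything else: partner A is `[CH2-:6]/[NH+:2]=[N:5]/N`, which bears N2, N5 and C6, and partner B is `C[CH3:9]`, which bears H9 and C9. As drawn, C6 carries a formal negative charge and N2 a formal positive one. The drawn product then tells which bonds are at stake. C6-C9 forms. N5-H9 forms. C9-H9 breaks. The reacting atoms H9, N2, N5, C6 and C9 make up a ring of five atoms at the transition state.

How close have the two carbons come at the saddle point? The optimised structure has C6-C9 at 2.43 Å at the transition state, to be set beside C6-C9 at 1.54 Å at the product end of the path. On this distance, the blind forecast of 2.15 Å for C6-C9 at the transition state came out 0.28 Å too short.

How long has the bond to be cut become? It starts with C9-H9 at 1.10 Å at the reactant end of the path, and the saddle point shows C9-H9 at 1.51 Å at the transition state. The forecast of 1.40 Å for C9-H9 came out 0.11 Å too short, which counts as a hit. The hydrogen's new partner needs a look too: the calculation finds N5-H9 at 1.21 Å, against N5-H9 at 1.02 Å at the product end of the path.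

Lengths alone leave open how much bonding each contact holds, and that question needs a definition: the bond orders are of Wiberg's kind, in the IAO basis and the charges are IAO charges, at B3LYP-D3(BJ)/def2-SVP. With this measure, C6-C9 has made 37% of its change in bond order at the transition state, while N5-H9 has made 61% of its change in bond order. For the breaking bond, C9-H9 has made 62% of its change in bond order. Does the hydrogen's bond to nitrogen count for as much as the contact between the carbons? In the calculation, the bond order of N5-H9 at the transition state, 0.57, is larger than that of C6-C9, 0.37. Where does that leave the three bonds as a set? Computed over all of them, on average the three forming and breaking bonds stand at 53% of their change in bond order at the transition state. As to where the saddle point lies along the way, the blind forecast that the transition state would be central holds: the saddle point is central.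

What does it cost to bring each molecule into its shape at the saddle point? An energy needs its convention, and here barriers are counted from the complex of the two partners; unless something else is named they are given in electronic energy, in the gas phase, at M06-2X/def2-TZVP//B3LYP-D3(BJ)/def2-SVP. The split of the climb into its parts is counted from the separated molecules: the 23.0 kcal/mol of electronic energy to distort partner A, the 43.1 kcal/mol of electronic energy to distort partner B and the electronic interaction energy of -26.7 kcal/mol between them add up to the barrier of 39.4 kcal/mol in electronic energy above the separated molecules at B3LYP-D3(BJ)/def2-SVP in the gas phase. Which molecule pays for the deformation? Between the two, the electronic distortion energy of partner B at B3LYP-D3(BJ)/def2-SVP in the gas phase, 43.1 kcal/mol, is larger than that of partner A, 23.0 kcal/mol.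

What lies at the far end of the path? The calculation gives a -24.7 kcal/mol reaction energy in electronic energy between the minima at the two ends of the path at M06-2X/def2-TZVP//B3LYP-D3(BJ)/def2-SVP in the gas phase.

How high, finally, is the climb itself? From the complex the result is a barrier in electronic energy above the complex of the two partners at M06-2X/def2-TZVP//B3LYP-D3(BJ)/def2-SVP in the gas phase that comes to 44.6 kcal/mol. Set against that number, the blind forecast of 34.0 kcal/mol for the barrier in electronic energy above the complex of the two partners at M06-2X/def2-TZVP//B3LYP-D3(BJ)/def2-SVP in the gas phase came out 10.6 kcal/mol too low.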